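`C[C:9]([N:4]=[C:1]=N)=[CH2:8]`

C9 carries a methyl group and stands between two reacting atoms: the methylene end C8, joined to it by a double bond, and N4, joined to it by a single bond. N4 is double-bonded to C1, and C1 is double-bonded on its other side to a nitrogen that bears one hydrogen. C1 itself bears no hydrogen. The step as drawn is `C[C:9]([N:4]=[C:1]=N)=[CH2:8]>>[H]/N=[C:1]1\[N:4]=[C:9](C)[CH2:8]1`. This step is classed by the bonds that change in it: a carbon-carbon bond forms, a carbon-nitrogen single bond becomes a double bond, a carbon-carbon double bond becomes a single bond and a carbon-nitrogen double bond becomes a single bond; the other members are steps that start from one molecule, taken from a public data set and computed anew, that share this pattern. The class takes in which changing bonds share an atom and leaves out all else in a structure; in size the members go up to 10 non-hydrogen atoms.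

Which atoms join, and what becomes of the bonds between them? The methylene end bonds to the central carbon of the chain: the new bond C8-C1 forms. C9-C8 drops to a single bond, C9-N4 rises to a double bond, and N4-C1 drops to a single bond. At the saddle point the reacting atoms form a ring of four atoms.

What is new in the product? It holds a four-membered ring, closed by the C8-C1 bond. C1 now bears the nitrogen with its hydrogen by a double bond outside the ring, C8 bears two hydrogens between two ring carbons, and C9 bears the methyl group and the double bond to N4.

Counted from the minimum at the reactant end of the path: electronic energies, gas phase, geometries from B3LYP-D3(BJ)/def2-SVP throughout.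

41.5 kcal/mol at M06-2X/def2-TZVP, 39.1 kcal/mol at ωB97M-V/def2-TZVP: this step's barrier moves by -2.4 kcal/mol between the two. In its class, 289 steps computed alike, the same change comes to -2.1 kcal/mol in the median and to between -2.8 kcal/mol and -1.5 kcal/mol in eight of ten: this step lies inside that span. What to allow for on a next step of this class computed alike: 0.7 kcal/mol around the barrier at M06-2X/def2-TZVP with the class's median added, as in eight of ten or more of these steps. This step's own barriers, 41.5 kcal/mol at M06-2X/def2-TZVP and 39.1 kcal/mol at ωB97M-V/def2-TZVP, differ by 2.4 kcal/mol; once the median is added the distance is 0.3 kcal/mol (the sum: 39.4 kcal/mol): within the allowance. This step belongs to the 289 steps counted.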